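The question is which bonds change in `C[C:3](=O)[CH:5](O)/[C:4](C)=[CH:1]/C>>C[C:3](=O)[CH:1](C)/[C:4](C)=[CH:5]\O`, and where the barrier of this step stands among the steps of its class. C1-C3 has to be made and C3-C5 has to be broken. The steps of its class are taken from two public data sets and computed anew: those in which the same pattern of bonds between the same elements forms, breaks and changes in order.

The reactant is an open-chain ketone of seven carbon atoms with no ring. C3 is the carbonyl carbon of an acetyl group: it bears the carbonyl oxygen and a methyl group, and its remaining bond runs to C5. C5 carries a hydroxyl group and one hydrogen, and it is joined to C4. C4 bears a methyl group and is joined by a double bond to C1. C1 carries one hydrogen and a methyl group. The three carbons C5, C4 and C1 thus make up an allyl unit, with the hydroxyl group at one end and a methyl group at the other, and the acetyl group is bonded at the hydroxyl end.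

In this step the new bond C1-C3 forms at the methyl end of that unit, and C3-C5 breaks at the hydroxyl end. C4-C5 rises to a double bond and C1-C4 drops to a single bond. No hydrogen changes its atom, and C3 keeps its carbonyl oxygen and its methyl group. At the saddle point the reacting atoms C1, C3, C4 and C5 form a ring of four atoms. The product is at once a ketone and an enol: C1 now bears the acetyl group, and C5 now bears its hydroxyl group on the new double bond to C4.

Geometries from B3LYP-D3(BJ)/def2-SVP; on them electronic energies in the gas phase, barriers from the minimum at the reactant end of the path. 60.2 kcal/mol at M06-2X/def2-TZVP, 62.4 kcal/mol at ωB97M-V/def2-TZVP: this step's barrier moves by +2.2 kcal/mol between the two. Of its class 808 steps are computed alike: for them that move has a median of +0.4 kcal/mol, and eight of ten lie between -1.1 kcal/mol and +2.2 kcal/mol: this step lies at the upper edge of that span. The class's median move, +0.4 kcal/mol, is small: what counts on a next step of this class computed alike is the allowance: the barrier at M06-2X/def2-TZVP with the median added came within 1.8 kcal/mol of the barrier at ωB97M-V/def2-TZVP in eight of ten or more of these steps. This step's own sum, 60.6 kcal/mol, misses its barrier at ωB97M-V/def2-TZVP by 1.8 kcal/mol: within the allowance; taken as it is, the barrier at M06-2X/def2-TZVP misses that at ωB97M-V/def2-TZVP by 2.2 kcal/mol; this step is itself among the 808 steps counted.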